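A: In `[H]/[N:9]=[CH:6]/[O:2][C:1](C)=O>>C[C:1](=O)[NH:9][CH:6]=[O:2]`, what happens to the bonds, and how far does the barrier of such a step move between two kinds of calculation?

B: C1-N9 has to form and C1-O2 has to break. Sorted by what happens to the bonds, this step stands with steps that start from one molecule, from two public data sets, recomputed alike, in which likewise a carbon-nitrogen bond forms, a carbon-oxygen bond breaks, a carbon-oxygen single bond becomes a double bond and a carbon-nitrogen double bond becomes a single bond. The sorting looks at the changing bonds and at which of them share an atom, at nothing beyond in the molecule; the members hold up to 9 non-hydrogen atoms. Now take the reactant atom by atom. It is one open chain. At one end stands C1, the carbon of an acetyl group: it carries a methyl group, a doubly bonded oxygen and a single bond to O2. O2 links C1 to C6. C6 carries one hydrogen and a double bond to N9, and N9 carries one hydrogen. C1 and N9 stand three bonds apart along the chain, through O2 and C6. The acetyl group has to pass from O2 to N9 within the one molecule. In the same step, O2-C6 rises to a double bond and C6-N9 drops to a single bond. At the saddle point the reacting atoms C1, O2, C6 and N9 form a ring of four atoms. The product, `C[C:1](=O)[NH:9][CH:6]=[O:2]`, is an imide: N9 now bears the acetyl group, a formyl group and its hydrogen, and O2 is the carbonyl oxygen of that formyl group. Both barriers are electronic energies in the gas phase, counted from the minimum at the reactant end of the path, on geometries from B3LYP-D3(BJ)/def2-SVP. At B3LYP-D3(BJ)/def2-SVP this step's barrier is 20.9 kcal/mol, at ωB97M-V/def2-TZVP 21.6 kcal/mol: a move by +0.7 kcal/mol. In its class, 50 steps computed alike, the same change comes to +1.5 kcal/mol in the median and to between +0.1 kcal/mol and +4.7 kcal/mol in eight of ten: this step lies inside that span. The class moves by +1.5 kcal/mol in the median, by less than its allowance; on a single step the median may help or not; for a next step of this class computed alike, add the class's median to its barrier at B3LYP-D3(BJ)/def2-SVP and allow 3.2 kcal/mol either way for the barrier at ωB97M-V/def2-TZVP: the sum lay that near in eight of ten or more of the steps counted. Left as it stands, this step's 20.9 kcal/mol at B3LYP-D3(BJ)/def2-SVP lies 0.7 kcal/mol from its barrier at ωB97M-V/def2-TZVP; with the median added the sum reads 22.4 kcal/mol and misses by 0.8 kcal/mol: within the allowance; for this one step adding the median widens the miss. The 50 steps counted include this step.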